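`COCc1cn[c:1]([N:9]=[N+:7]=[N-:5])[n:2]c1`

An azide group sits on C1 and a ring nitrogen, N2, sits right beside it in this step: `COCc1cn[c:1]([N:9]=[N+:7]=[N-:5])[n:2]c1>>COCc1cn[c:1]2[n:9][n:7][n:5][n:2]2c1`. C1 is the carbon between the two nitrogens of the six-membered ring. The azide chain runs N9, N7, N5, with N9 bonded to C1 and N5 at the open end. The methoxymethyl group stands on the ring carbon opposite C1, and the drawing leaves it untouched.

As drawn, from left to right, this step is an azide-tetrazole ring closure.

Reading across the arrow, the N2-N5 bond forms, and a new ring closes through C1, N9, N7, N5 and N2. C1-N9 gains double-bond character. A synthetic chemist looking at this calculation has two questions. How high is the barrier to this step? And how much does that figure depend on the level of theory?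

The saddle point and the minima on both sides were optimised at B3LYP-D3(BJ)/def2-SVP, and each further level here is a single point on those structures. The level is B3LYP-D3(BJ)/def2-SVP in the gas phase, the energies are given in electronic energy and a barrier is counted from the reactant at its lowest located minimum, unless something else is named. For this step the calculation finds a barrier of 24.6 kcal/mol at B3LYP-D3(BJ)/def2-SVP in the gas phase, in electronic energy, above the reactant at its lowest located minimum. The first single point comes out at a barrier of 25.2 kcal/mol at B3LYP/def2-SVP//B3LYP-D3(BJ)/def2-SVP in the gas phase, in electronic energy, above the reactant at its lowest located minimum. The second gives a barrier of 21.8 kcal/mol at B3LYP-D3(BJ)/6-31G(d)//B3LYP-D3(BJ)/def2-SVP in the gas phase, in electronic energy, above the reactant at its lowest located minimum. A third single point yields a barrier of 27.5 kcal/mol at M06-2X/def2-TZVP//B3LYP-D3(BJ)/def2-SVP in the gas phase, in electronic energy, above the reactant at its lowest located minimum. The fourth comes to a barrier of 26.0 kcal/mol at ωB97X-D/def2-SVP//B3LYP-D3(BJ)/def2-SVP in the gas phase, in electronic energy, above the reactant at its lowest located minimum.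

Now the energy between the two ends of the step. The optimisation level gives a 5.6 kcal/mol reaction energy at B3LYP-D3(BJ)/def2-SVP in the gas phase, in electronic energy, between the reactant and the product, each at its lowest located minimum. The first single point yields a 6.4 kcal/mol reaction energy at B3LYP/def2-SVP//B3LYP-D3(BJ)/def2-SVP in the gas phase, in electronic energy, between the reactant and the product, each at its lowest located minimum. The second comes to a 2.4 kcal/mol reaction energy at B3LYP-D3(BJ)/6-31G(d)//B3LYP-D3(BJ)/def2-SVP in the gas phase, in electronic energy, between the reactant and the product, each at its lowest located minimum. From the third there is a 2.5 kcal/mol reaction energy at M06-2X/def2-TZVP//B3LYP-D3(BJ)/def2-SVP in the gas phase, in electronic energy, between the reactant and the product, each at its lowest located minimum. The fourth gives a 1.9 kcal/mol reaction energy at ωB97X-D/def2-SVP//B3LYP-D3(BJ)/def2-SVP in the gas phase, in electronic energy, between the reactant and the product, each at its lowest located minimum.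

That leaves the second question, level by level, for the barrier. For the first single point, set against B3LYP-D3(BJ)/def2-SVP, B3LYP/def2-SVP//B3LYP-D3(BJ)/def2-SVP moves the barrier, counted from the reactant at its lowest located minimum, by 0.6 kcal/mol: the two values count as about the same; both barriers are in electronic energy in the gas phase. For the second, set against B3LYP-D3(BJ)/def2-SVP, B3LYP-D3(BJ)/6-31G(d)//B3LYP-D3(BJ)/def2-SVP lowers the barrier, counted from the reactant at its lowest located minimum, by 2.8 kcal/mol; both barriers are in electronic energy in the gas phase. For the third, set against B3LYP-D3(BJ)/def2-SVP, M06-2X/def2-TZVP//B3LYP-D3(BJ)/def2-SVP raises the barrier, counted from the reactant at its lowest located minimum, by 2.9 kcal/mol; both barriers are in electronic energy in the gas phase. And for the fourth, set against B3LYP-D3(BJ)/def2-SVP, ωB97X-D/def2-SVP//B3LYP-D3(BJ)/def2-SVP raises the barrier, counted from the reactant at its lowest located minimum, by 1.4 kcal/mol; both barriers are in electronic energy in the gas phase.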